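In the reaction `[N-:8]=[N+:3]=[O:4].C[C:5](C(=O)C(F)(F)F)=[CH2:1]>>C[C@@:5]1(C(=O)C(F)(F)F)[N:8]=[N:3][O:4][CH2:1]1`, the alkene carbon C5 carries a methyl group and a trifluoroacetyl group, while its partner C1 is an unsubstituted methylene end. As drawn, from left to right, this step is a 1,3-dipolar cycloaddition of nitrous oxide to an alkene. Nitrous oxide, `[N-:8]=[N+:3]=[O:4]`, is drawn as an open chain of three atoms, with a negative formal charge on the terminal N8, a positive formal charge on the central N3, and O4 at the other terminus, joined to N3 by a double bond. The alkene, `[CH2:1]=[C:5](C)C(=O)C(F)(F)F`, has its double bond between C1 and C5, and the ketone carbonyl on C5 bears the trifluoromethyl group on its other side. Two bonds form: O4-C1 forms between the oxygen terminus and the methylene end, and N8-C5 forms between the charged nitrogen terminus and the substituted alkene carbon. C1-C5 drops to a single bond, and O4-N3 drops to a single bond. The product, `C[C@:5]1(C(=O)C(F)(F)F)[CH2:1][O:4][N:3]=[N:8]1`, is a five-membered ring that carries no formal charges, and C5 in it is a stereocentre bearing N8, C1, the methyl group and the trifluoroacetyl group. Counted from the separated molecules: electronic energies, gas phase, geometries from B3LYP-D3(BJ)/def2-SVP throughout. -3.1 kcal/mol: by so much this step's barrier moves from M06-2X/def2-TZVP, 33.1 kcal/mol, to ωB97M-V/def2-TZVP, 30.0 kcal/mol. In its class the 284 steps computed alike have a median move of -2.9 kcal/mol; eight of ten are found in the span from -3.3 kcal/mol to -2.6 kcal/mol: this step lies inside that span. For a next step computed alike, put the ωB97M-V/def2-TZVP barrier at the M06-2X/def2-TZVP barrier plus the class's median, allowance 0.4 kcal/mol: for eight of ten or more of the counted steps the allowance was enough. Taken as it is, this step's barrier at M06-2X/def2-TZVP misses the one at ωB97M-V/def2-TZVP by 3.1 kcal/mol; with the median added the sum reads 30.2 kcal/mol and misses by 0.2 kcal/mol: within the allowance. This step belongs to the 284 steps counted.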